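`c1ccc([N-:3][N+:4]#[CH:9])cc1.FC(F)(F)C[C:1]#[CH:5]>>FC(F)(F)C[c:1]1[n:3](-c2ccccc2)[n:4][cH:9][cH:5]1`

`c1ccc([N-:3][N+:4]#[CH:9])cc1.CCOC[C:1]#[CH:5]>>CCOC[c:1]1[n:3](-c2ccccc2)[n:4][cH:9][cH:5]1`

One class holds both reactions shown: taken from left to right as drawn, either one is a 1,3-dipolar cycloaddition of a nitrile imine to an alkyne.

The single change between the two reactions sits on the alkyne: the trifluoromethyl member bears a trifluoromethyl group at the position where the ethoxy member bears an ethoxy group. Each left-hand side consists of two separate molecules. One is the same in both members: a phenyl group stands on N3, N3 is bonded to N4, and N4 is joined by a triple bond to C9, which carries a hydrogen. N3 has a formal negative charge and N4 a formal positive one. The other molecule is a terminal alkyne, with C1 and C5 joined by a triple bond, C5 carrying a hydrogen and C1 a methylene carbon. Each right-hand side is one molecule with a five-membered ring of N3, N4, C9, C5 and C1, free of formal charges. Two bonds are new there, C9-C5 and N3-C1. No pair of atoms bonded on the left-hand side is parted, yet both triple bonds are gone: C9-N4 and C5-C1 are now bonds of the ring. The changed group is attached to the methylene carbon, in the trifluoromethyl member through its carbon and in the ethoxy member through its oxygen. That methylene carbon is bonded to C1, so on both sides of each reaction the group stands one carbon removed from C1.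

A difference of 1.0 kcal/mol or less is too close to call; above that, the lower reaction energy is the more negative or less positive one; neither the kind of energy nor the level changes: each number is an electronic reaction energy at B3LYP-D3(BJ)/def2-SVP; a reaction energy is, for both members, the difference between the separate, relaxed molecules of the two sides, left-hand side subtracted from right-hand side; structures are not part of the comparison: reactants and products are the gas-phase ones in both media.

In the gas phase the reaction energy of the trifluoromethyl member is -109.5 kcal/mol and that of the ethoxy member -111.2 kcal/mol, so that the ethoxy member lies 1.7 kcal/mol lower.

In a conductor-like polarizable continuum model of toluene, -108.1 kcal/mol is computed as the reaction energy of the trifluoromethyl member, -109.6 kcal/mol as that of the ethoxy member: a difference of 1.5 kcal/mol, and the ethoxy member lies lower.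

The difference, the ethoxy member's reaction energy less the trifluoromethyl member's, is what a formal exchange would cost or give: the ethoxy member's reaction forwards together with the trifluoromethyl member's backwards.

The shifts from the gas phase to the conductor-like model of toluene are +1.4 kcal/mol (the trifluoromethyl member) and +1.6 kcal/mol (the ethoxy member); the difference was -1.7 kcal/mol and becomes -1.5 kcal/mol: a change of 0.2 kcal/mol.

In this class, where 114 pairs of 136 reactions are counted, signs aside, the median is 0.8 kcal/mol for a reaction energy's shift and 0.3 kcal/mol for a difference's change, and 0.7 kcal/mol bounds the change in eight pairs out of ten; of 87 pairs with a lower member in the gas phase, that member is still the lower in the conductor-like model of toluene in 83, the other one in none, and the call is too close in 4; that count includes this pair.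

For a pair of the class that was not counted, take the difference as it stands in the gas phase and use that value in the conductor-like model of toluene: eight pairs out of ten stay within 0.7 kcal/mol; in 83 of the 87 ranked pairs the lower member stays the same; the 0.3 kcal/mol of a difference compares with 0.8 kcal/mol for a reaction energy on its own: at least double; the 0.7 kcal/mol reflects how the differences scatter, not how accurate the continuum model is.

This pair: a change of 0.2 kcal/mol in the difference, within the 0.7 kcal/mol that covers eight pairs in ten; and the ethoxy member keeps the lower reaction energy from the gas phase to the conductor-like model of toluene.

How often such an estimate holds was counted on some computed cases of the class; for further cases it may hold less often.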